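Notes to self on the ring expansion `[H]/[N:7]=[C:3](\N)[N:4]1O[CH2:6]1>>N[C:3]1=[N:4]O[CH2:6][NH:7]1`. On first seeing the structures, the forecaster thought of a substitution inside one molecule at the saturated carbon C6. The drawing itself says this much. The reactant `[H]/[N:7]=[C:3](\N)[N:4]1[CH2:6]O1` has a ring of three atoms made of N4, the oxygen and C6. The product `N[C:3]1=[N:4]O[CH2:6][NH:7]1` has a ring of five atoms. C6-N7 forms and C6-N4 breaks, so C6 moves from one nitrogen to the other while it keeps its oxygen.

The forecaster pictured the lone pair of the imine nitrogen N7 attacking C6 while N4 leaves. It reasoned that N4 would be a tolerable leaving group, since it stays bonded to the oxygen and stays conjugated with C3. The forecaster argued that the amino-type nitrogens on C3 should push electron density to N7, which should make N7 a competent nucleophile. Opening the small ring was expected to supply the driving force and to pay for part of the climb.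

Against that, the forecaster reasoned that N7 and C6 sit across C3 and N4 from each other, so a collinear approach from the back of the leaving bond should be out of reach. It thought that such a bent arrangement of four centres should cost extra, and that the opening of the small ring would hand a good part of that back. The barrier it guessed came from weighing these two things.

For the geometry, the forecaster expected the leaving bond to be stretched beyond a normal single bond and the new bond to be still long. It expected making and breaking to be comparably advanced, with C6 roughly midway between the two nitrogens. The forecaster judged that the transition state should be central.

Now the calculation, geometry to begin with. The reacting atoms form a ring of four atoms at the saddle point, and the optimised structure there has a single imaginary frequency of 663i cm-1. For reference, the starting minimum shows C6-N4 measuring 1.42 Å at the reactant end of the path. At the saddle point the optimisation leaves C6-N4 measuring 1.94 Å at the transition state. On this leaving bond, the forecast of 1.95 Å for C6-N4 was 0.01 Å too long, which counts as a hit. The other contact to check is the one to N7, and the structure has C6-N7 measuring 2.44 Å. The forecast of 2.05 Å for C6-N7 was 0.39 Å too short. When the ring is closed, the path arrives at C6-N7 measuring 1.46 Å at the product end of the path.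

What moves in the imaginary mode? Of the stretching of the two forming and breaking bonds in the imaginary mode, C6-N4 makes up 92%.

Next, how far each bond has come. A convention for my later self: charges are IAO charges and bond orders are Wiberg bond orders in the IAO basis. The saddle point carries a bond order of 0.50 for C6-N4 at the transition state and a bond order of 0.16 for C6-N7. In terms of progress, C6-N4 has made 51% of its change in bond order, whereas C6-N7 has made 15% of its change in bond order. Breaking is thus further ahead of making than in the forecast, which had the two comparably advanced. Averaged, the two forming and breaking bonds have made 33% of their change in bond order on average. As to where the saddle point lies on the path, the blind forecast that the transition state would be central does not hold: this is an early transition state.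

The charges are worth a line too. The leaving nitrogen goes from N4 with a charge of -0.12 e at the reactant end of the path to N4 with a charge of -0.27 e at the transition state. The attacking nitrogen goes from N7 with a charge of -0.53 e at the reactant end of the path to N7 with a charge of -0.56 e at the transition state.

Energies come at the end. Convention: what follows is electronic energy at B3LYP-D3(BJ)/def2-SVP in the gas phase wherever nothing else is named, with each barrier counted from the minimum at the reactant end of the path. Across the whole step the calculation finds a reaction energy of -24.1 kcal/mol in electronic energy between the minima at the two ends of the path at B3LYP-D3(BJ)/def2-SVP in the gas phase. Two single-point checks on the same structures: one gives a barrier of 47.4 kcal/mol in electronic energy above the minimum at the reactant end of the path at M06-2X/def2-TZVP//B3LYP-D3(BJ)/def2-SVP in the gas phase. The other gives a barrier of 44.4 kcal/mol in electronic energy above the minimum at the reactant end of the path at ωB97M-V/def2-TZVP//B3LYP-D3(BJ)/def2-SVP in the gas phase. At the level of the geometries themselves, the climb comes out as a barrier of 42.6 kcal/mol in electronic energy above the minimum at the reactant end of the path at B3LYP-D3(BJ)/def2-SVP in the gas phase. For the height of the climb, the blind forecast of 28.0 kcal/mol for the barrier in electronic energy above the minimum at the reactant end of the path at B3LYP-D3(BJ)/def2-SVP in the gas phase was 14.6 kcal/mol too low.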